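What can be said with certainty before any energy is on the table? Only what the drawing shows, so that comes first. The reaction as drawn is `CC(=O)O[C:3]1=[CH:7][CH:11]=[C:5](C)[CH2:4][CH2:8]1.[CH:2]#[CH:6]>>CC(=O)O[c:3]1[cH:7][cH:11][c:5](C)[cH:4][cH:8]1.[CH2:2]=[CH2:6]`. The ring of `CC(=O)O[C:3]1=[CH:7][CH:11]=[C:5](C)[CH2:4][CH2:8]1` has six carbons. C3 carries the ester group through its oxygen, and C5 carries a methyl group. C8 is bonded to C3 and C4 is bonded to C5, and C4 and C8 are bonded to each other. These two ring carbons hold the hydrogens that leave. H4 passes from C4 to C2, and H8 passes from C8 to C6, so H4-C4 and C8-H8 break while H4-C2 and H8-C6 form.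

As drawn, from left to right, this step is a transfer of two hydrogens from a cyclohexadiene to an alkyne, drawn as one step.

What has to be known next? How high is the saddle point of this step, and what does that height mean? A number is worth nothing until its conditions are stated: the level is ωB97M-V/def2-TZVP//B3LYP-D3(BJ)/def2-SVP in the gas phase, the energies are given in electronic energy and a barrier is counted from the separated molecules, unless something else is named. On that footing the step has a barrier that comes to 33.0 kcal/mol above the separated molecules, in electronic energy at ωB97M-V/def2-TZVP//B3LYP-D3(BJ)/def2-SVP in the gas phase.

But counted from where? The two partners also form a complex, and from that minimum the same saddle point has a barrier that comes to 37.3 kcal/mol above the complex of the two partners, in electronic energy at ωB97M-V/def2-TZVP//B3LYP-D3(BJ)/def2-SVP in the gas phase. The same two zeros deserve a look at the level that produced the geometries. Counted from the complex of the two partners the barrier in electronic energy at B3LYP-D3(BJ)/def2-SVP in the gas phase is 6.3 kcal/mol higher than counted from the separated molecules. Keep basis-set superposition in mind: with a double-zeta basis, partners that sit close use each other's basis functions, so the complex and the saddle point both come out a few kcal/mol too low relative to the separated molecules.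

Now the next doubt: how much of the barrier hangs on the method? Keeping the structures of the saddle point and of the minima on both sides as B3LYP-D3(BJ)/def2-SVP gave them, the barrier in electronic energy above the separated molecules in the gas phase is 21.4 kcal/mol at B3LYP-D3(BJ)/def2-SVP, 32.0 kcal/mol at M06-2X/6-311+G(d,p), 18.6 kcal/mol at PBE0-D3(BJ)/def2-SVP, 30.6 kcal/mol at ωB97X-D/6-311+G(d,p) and 33.0 kcal/mol at ωB97M-V/def2-TZVP. And what is each shift, taken singly? With B3LYP-D3(BJ)/def2-SVP as the reference, M06-2X/6-311+G(d,p)//B3LYP-D3(BJ)/def2-SVP gives a barrier, counted from the separated molecules, that is 10.6 kcal/mol higher, in electronic energy in the gas phase. With B3LYP-D3(BJ)/def2-SVP as the reference, PBE0-D3(BJ)/def2-SVP//B3LYP-D3(BJ)/def2-SVP gives a barrier, counted from the separated molecules, that is 2.8 kcal/mol lower, in electronic energy in the gas phase. With B3LYP-D3(BJ)/def2-SVP as the reference, ωB97X-D/6-311+G(d,p)//B3LYP-D3(BJ)/def2-SVP gives a barrier, counted from the separated molecules, that is 9.2 kcal/mol higher, in electronic energy in the gas phase.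

One doubt remains about the barrier: what does a continuum medium add? Take toluene: at B3LYP-D3(BJ)/def2-SVP, in electronic energy, a conductor-like polarizable continuum model of toluene in place of the gas phase raises the barrier, counted from the separated molecules, by 1.3 kcal/mol, and at B3LYP-D3(BJ)/def2-SVP, in electronic energy, the SMD (solvation model based on density) continuum model of toluene in place of the gas phase raises the barrier, counted from the separated molecules, by 1.4 kcal/mol. Then acetonitrile: at B3LYP-D3(BJ)/def2-SVP, in electronic energy, a conductor-like polarizable continuum model of acetonitrile in place of the gas phase raises the barrier, counted from the separated molecules, by 2.2 kcal/mol, and at B3LYP-D3(BJ)/def2-SVP, in electronic energy, the SMD (solvation model based on density) continuum model of acetonitrile in place of the gas phase raises the barrier, counted from the separated molecules, by 2.2 kcal/mol.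

Where, finally, does the step lead?

The path shows a reaction energy that comes to -50.6 kcal/mol between the minima at the two ends of the path, in electronic energy at B3LYP-D3(BJ)/def2-SVP in the gas phase.

The step has a reaction energy that comes to -45.8 kcal/mol between the minima at the two ends of the path, in electronic energy at ωB97M-V/def2-TZVP//B3LYP-D3(BJ)/def2-SVP in the gas phase.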